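On the whiteboard we have the reaction as drawn: `C=C[N:9]=[N+:3]=[N-:1].CC[C:4](C)=[CH2:8]>>C=C[N:9]1[N:3]=[N:1][C@:4](C)(CC)[CH2:8]1`. Of the three nitrogens in the azide group, is it the central one, the one with the formal positive charge, whose charge changes most on the way to the transition state?

As drawn, a vinyl azide meets an alkene whose inner carbon bears a methyl and an ethyl group, and a five-membered ring closes. Two bonds form, N9-C8 and N1-C4. To fix the names, partner A is `C=C[N:9]=[N+:3]=[N-:1]`, which bears N1, N3 and N9, and partner B is `[CH2:8]=[C:4](C)CC`, which bears C4 and C8. In the calculation, the reactant end of the path is one complex in which the two partners lie side by side.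

Reactant end of the path, transition state, product end: in that order, the labelled atoms' IAO charges, at B3LYP-D3(BJ)/def2-SVP, in e: N9 -0.26, -0.17, -0.06; N3 0.34, 0.18, -0.02; N1 -0.16, -0.16, -0.20; C8 -0.32, -0.25, -0.17; C4 0.04, 0.03, 0.11.

We look at N3, the middle nitrogen of the azide, flanked by N9 and N1: on the way to the transition state N3 has become more negative by 0.16 e: the largest such shift among the labelled atoms. Of the whole shift in charge on the labelled atoms the larger part lies after the transition state. The alkene, with its methylene end C8 and its substituted carbon C4, is neutral as drawn, and the computed charges say that partner B as a whole bears a net charge of +0.10 e at the transition state: it has given up that much negative charge to the other partner.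

Bond by bond, the Wiberg order (IAO basis, at B3LYP-D3(BJ)/def2-SVP) at the reactant end of the path, the transition state, the product end: N9-C8 0.00, 0.32, 0.97; N1-C4 0.00, 0.34, 0.95; N9-N3 1.49, 1.39, 1.15; C8-C4 1.92, 1.53, 0.97; N3-N1 2.33, 2.09, 1.81.

Over the bonds that form or break (N9-C8 and N1-C4), and not over those that only change their order, the synchronicity at the transition state comes to 0.96; at 1 all of them would have gone through the same share of their change in bond order. N3 is the atom at which two of the changing bonds end, one to each neighbouring nitrogen. The Wiberg orders of an atom's own changing bonds, summed at the reactant end of the path, then at the transition state, then at the product end: N3 (N9-N3 and N3-N1): 3.82, 3.48, 2.96, with a value at the transition state that is neither its lowest nor its highest by as much as 0.10.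

For the ring of five reacting atoms, N9, N3, N1, C4 and C8, the calculation gives a barrier of 22.0 kcal/mol in electronic energy above the separated molecules at ωB97M-V/def2-TZVP//B3LYP-D3(BJ)/def2-SVP in the gas phase.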